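`C[C:2](=[CH2:9])[O:8][CH2:4]/[CH:6]=[CH:1]/C`

The bonds that change lie in a ring of six atoms: C9, C2, O8, C4, C6 and C1. In the reactant `C[C:2](=[CH2:9])[O:8][CH2:4]/[CH:6]=[CH:1]/C` five of the six links of this ring are already bonds. C9 is the methylene end of a double bond to C2, which also carries a methyl group and the ether oxygen O8. O8 is bonded to the methylene carbon C4, C4 to C6, and C6 is doubly bonded to C1, which carries the other methyl group. The sixth link, between the two ends C9 and C1, is open. In the product `C[C:2]([CH2:9][C@@H:1](C)[CH:6]=[CH2:4])=[O:8]` the situation is turned round. C9-C1 forms, and O8-C4 breaks. The four links between them change their order as drawn. C2-O8 rises to a double bond, giving a ketone. C4-C6 rises to a double bond, giving a vinyl end. C9-C2 drops to a single bond. C6-C1 drops to a single bond, and C1 becomes a stereocentre bearing its methyl group. At the transition state the six reacting atoms form a ring in the boat shape.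

The drawn structures leave several things open. Do the carbon-carbon bond and the carbon-oxygen bond change together, or one after the other? Where on the path does the transition state lie? How high is the barrier? Each question calls for a walk along the computed path from the reactant end to the product end, and two conventions are needed for it. For the bonds, bond orders are Wiberg bond orders in the IAO basis. For the energies, unless something else is named, an energy here is an electronic energy at B3LYP-D3(BJ)/def2-SVP in the gas phase, and a barrier is counted from the minimum at the reactant end of the path.

On the reactant side of the top, the things to look at are the distance between the two carbon ends and the state of the ether link. In the calculation, at 27% of the stretch of the path in which the bonds change the electronic energy at B3LYP-D3(BJ)/def2-SVP in the gas phase is 27.0 kcal/mol above the minimum at the reactant end of the path, with C9-C1 at 2.55 Å (bond order 0.14), O8-C4 at 1.80 Å (0.60). The reader can set the two bond orders side by side and judge what each bond has done by this point.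

The next thing to ask is where the top of the path stands. According to the computed path, the transition state comes at 41% of the stretch of the path in which the bonds change. The climb to it is a barrier in electronic energy above the minimum at the reactant end of the path at B3LYP-D3(BJ)/def2-SVP in the gas phase that comes to 29.5 kcal/mol. A single-point energy on the same geometry yields a barrier in electronic energy above the minimum at the reactant end of the path at ωB97M-V/def2-TZVP//B3LYP-D3(BJ)/def2-SVP in the gas phase that comes to 35.2 kcal/mol.

Beyond the top, the same two contacts are the ones to follow: what remains between O8 and C4, and what has grown between C9 and C1? On the product side, at 73% of the stretch of the path in which the bonds change the electronic energy at B3LYP-D3(BJ)/def2-SVP in the gas phase is 17.8 kcal/mol above the minimum at the reactant end of the path, with C9-C1 at 2.02 Å (bond order 0.70), O8-C4 at 2.28 Å (0.09).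

There remains the question of sequence. Two markers locate each bond's own change on the path. For the ether link, O8-C4 is half changed at 35% of the stretch of the path in which the bonds change. For the new carbon-carbon link, C9-C1 is half changed at 56% of that stretch. The course of the bond orders has a single form, as along the path the bonds change in one stage. As for the sequence, along the path C9-C1 lags behind O8-C4.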